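`C[C:6](N[O:7][C:4](=O)O)=[O:9]`

On the carbonyl carbon C6 sit a methyl group and a nitrogen that carries one hydrogen, and on C4 sit a doubly bonded oxygen and a hydroxyl group, in the reaction `C[C:6](N[O:7][C:4](=O)O)=[O:9]>>C[C@:6]1([O:9][C:4](=O)O)N[O:7]1`. The steps of one class all share one pattern of changing bonds between the same elements; in this step two carbon-oxygen bonds form, a carbon-oxygen bond breaks and a carbon-oxygen double bond becomes a single bond; the members are steps that start from one molecule, taken from two public data sets and computed anew. For the class it counts which bonds change and which of them share an atom, nothing else in the molecule; no member has more than 10 non-hydrogen atoms. The reactant is an open chain in which the nitrogen links C6 to O7 and O7 links the nitrogen to C4. O9 stands as the carbonyl oxygen on C6, at the far end of that chain from C4. Two of the bond changes sit at O7: C6-O7 forms and C4-O7 breaks. The other two sit at O9: C4-O9 forms and C6-O9 drops to a single bond. At the saddle point the reacting atoms C6, O7, C4 and O9 form a ring of four atoms. The product holds a new three-membered ring made of C6, the nitrogen and O7. C6 is drawn with a defined configuration and now bears the methyl group, the ring nitrogen, O7 and O9, all through single bonds. O9 now links C6 to C4, and C4 carries O9 in the place of O7 as its third oxygen. The geometries come from B3LYP-D3(BJ)/def2-SVP; the barriers, electronic energies in the gas phase, count from the minimum at the reactant end of the path. At M06-2X/def2-TZVP this step's barrier is 74.3 kcal/mol, at ωB97M-V/def2-TZVP 71.0 kcal/mol: a move by -3.3 kcal/mol. Over 72 steps of the class, computed alike, that change has a median of -3.0 kcal/mol; its middle eight tenths run from -3.9 kcal/mol to -2.4 kcal/mol: this step lies inside that span. Add the class's median to a barrier at M06-2X/def2-TZVP: in eight of ten or more of these steps the sum lay within 0.9 kcal/mol of the barrier at ωB97M-V/def2-TZVP; on a next step of the class allow for as much. Taken as it is, this step's barrier at M06-2X/def2-TZVP misses the one at ωB97M-V/def2-TZVP by 3.3 kcal/mol; with the median added the sum reads 71.3 kcal/mol and misses by 0.3 kcal/mol: within the allowance. This step is one of the 72 steps counted.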